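`CC[C:7](/[CH:8]=[N:1]/c1cccc(OC)c1)=[N+:9]=[N-:2]`

The bonds to make and break sit among N1, N2, C7, C8 and N9 of `CC[C:7](/[CH:8]=[N:1]/c1cccc(OC)c1)=[N+:9]=[N-:2]>>CC[c:7]1[cH:8][n:1](-c2cccc(OC)c2)[n:2][n:9]1`. The step drawn here, read from left to right, is a ring closure of an alpha-diazoimine to a 1,2,3-triazole. The starting molecule is an open chain with one central carbon, C7. C7 carries an ethyl group and has two further neighbours: C8 on one side and N9 of the diazo group on the other. The diazo group is drawn as C7 double-bonded to N9 and N9 double-bonded to the terminal nitrogen N2, with a formal plus charge on N9 and a formal minus charge on N2. C8 bears one hydrogen and is double-bonded to the imine nitrogen N1. N1 carries an aryl group, a benzene ring with a methoxy group meta to the nitrogen. Reading along the backbone gives N1, C8, C7, N9, N2, and the two ends of that run are the imine nitrogen and the terminal diazo nitrogen. The new sigma bond is N1-N2, and it closes the ring. N1-C8 drops to a single bond. C8-C7 rises to a double bond, and C7-N9 drops to a single bond. The product is a neutral ring of two carbons and three nitrogens. N1 now bears the aryl group and has N2 and C8 as its ring neighbours.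
Both barriers start from the minimum at the reactant end of the path; B3LYP-D3(BJ)/def2-SVP, gas phase, is the level of geometries, harmonic frequencies and energies alike; in this class one molecule passes through the saddle point. No vibration is ever at rest; what all of them keep at absolute zero is the zero-point energy, and its change enters the barrier. A correction of -0.2 kcal/mol leads from this step's barrier of 6.9 kcal/mol in electronic energy to 6.7 kcal/mol with zero-point energy. The median of the corrections over 39 counted steps of this class is -0.2 kcal/mol; between -0.3 kcal/mol and -0.1 kcal/mol lie four of five; the step told here lies inside that range. Expect a further step's barrier with zero-point energy to be its electronic barrier less 0.2 kcal/mol, with a margin of 0.1 kcal/mol, as in at least four of five counted steps of the class. Applied here the rule yields 6.7 kcal/mol, the calculation 6.7 kcal/mol; that leaves 0.0 kcal/mol, which is inside the margin.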